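What can be read off the drawing? The starting diene `C=C/C=C\[C@@H](C)C(C)C`, labelled `CC(C)[C@H:3](C)/[CH:1]=[CH:2]\[CH:9]=[CH2:4]`, has its stereocentre at C3, and C3 carries H3, a methyl group and an isopropyl group. C3 is joined to C1, C1 is double-bonded to C2, C2 is joined to C9, and C9 is double-bonded to the methylene end C4.

Which bonds have to change? H3-C3 breaks and H3-C4 forms. C3-C1 rises to a double bond, C1-C2 drops to a single bond, C2-C9 rises to a double bond and C9-C4 drops to a single bond. Written out, the change is `CC(C)[C@H:3](C)/[CH:1]=[CH:2]\[CH:9]=[CH2:4]>>CC(C)/[C:3](C)=[CH:1]/[CH:2]=[CH:9]\[CH3:4]`.

Where is the fork, if both paths change these same bonds? It lies at the C3-C1 double bond of the product, in the question of which group on C3 stands on the side of C2. The EZ-alkenes path ends at `[CH3:4]/[CH:9]=[CH:2]\[CH:1]=[C:3](/C)C(C)C`, with the methyl group cis to C2 and the isopropyl group trans. The ZZ-alkenes path ends at `[CH3:4]/[CH:9]=[CH:2]\[CH:1]=[C:3](\C)C(C)C`, with the isopropyl group cis to C2 and the methyl group trans.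

What should one make of that difference from the structures alone? The forecaster reasoned that the group cis to C2 in the product would sit inward over the cyclic array at the transition state. It reasoned that a methyl group would go into that inward slot without trouble. The forecaster judged that the branched isopropyl group would press against the hydrogen on C9 and the approaching C4. The forecaster thought that the ZZ-alkenes product would carry the same burden. The forecaster expected that the EZ-alkenes path would have the lower barrier.

Energies are given in electronic energy at ωB97M-V/def2-TZVP//B3LYP-D3(BJ)/def2-SVP in the gas phase, unless something else is named, and a barrier is counted from the reactant at its lowest located minimum. The blind forecast that the EZ-alkenes path would have the lower barrier does not hold: the barrier in electronic energy above the reactant at its lowest located minimum at ωB97M-V/def2-TZVP//B3LYP-D3(BJ)/def2-SVP in the gas phase on the EZ-alkenes path, 39.9 kcal/mol, and that on the ZZ-alkenes path, 40.5 kcal/mol, are about the same.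

How wide is the gap? The barrier in electronic energy above the reactant at its lowest located minimum at ωB97M-V/def2-TZVP//B3LYP-D3(BJ)/def2-SVP in the gas phase of the ZZ-alkenes path and that of the EZ-alkenes path lie 0.6 kcal/mol apart, which counts as about the same. Does either path stand out? The EZ-alkenes path and the ZZ-alkenes path lie too close to name a winner.

What happens at the saddle points themselves? By bond order is meant the Wiberg bond order in the IAO basis, by charge the IAO charge, at B3LYP-D3(BJ)/def2-SVP. Does H3 let go of C3 ahead of reaching C4? H3-C3 and H3-C4 are about equally far along at the EZ-alkenes transition state, and at the ZZ-alkenes transition state, H3-C3 and H3-C4 are about equally far along. Where on the path do the two saddle points sit? The transition state is central in both paths. What can be found between them, bond by bond and atom by atom? The two paths are about the same in the share of its change in bond order that H3-C4 has made, the share of its change in bond order that H3-C3 has made, the charge on H3, the charge on C3 and the charge on C4, all at the transition state.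

Could the end points part the paths? The reaction energy in electronic energy between the separate, relaxed molecules of the two sides at ωB97M-V/def2-TZVP//B3LYP-D3(BJ)/def2-SVP in the gas phase on the EZ-alkenes path, -3.0 kcal/mol, and that on the ZZ-alkenes path, -2.7 kcal/mol, are about the same.

Does a second level of theory part them? The barrier in electronic energy above the reactant at its lowest located minimum at B3LYP-D3(BJ)/def2-SVP in the gas phase on the EZ-alkenes path, 36.2 kcal/mol, and that on the ZZ-alkenes path, 36.7 kcal/mol, are about the same.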